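`N#C[C:4]([CH:3]=[CH2:5])=[CH2:2].C1CC1[CH:1]=[S:8]`

Exam question: which number is the barrier of the step below, and how does that number depend on the kind of energy quoted?

Six reacting atoms make up the ring in which the bonds change, C5, C3, C4, C2, S8 and C1, and the step reads `N#C[C:4]([CH:3]=[CH2:5])=[CH2:2].C1CC1[CH:1]=[S:8]>>N#C[C:4]1=[CH:3][CH2:5][C@@H:1](C2CC2)[S:8][CH2:2]1`. The step drawn here, read from left to right, is a hetero-Diels-Alder reaction of a diene with a thiocarbonyl compound.

On the left, C5 and C2 are the methylene ends of the diene, and C4 carries the cyano group. C1 carries the cyclopropyl group and is double-bonded to S8. Two bonds form, C5-C1 and C2-S8. C1-S8 drops to a single bond, C5-C3 and C4-C2 each drop to a single bond, and C3-C4 rises to a double bond. The product ring holds six atoms, with sulfur between C1 and C2. The transition state is the endo one, with cyclopropyl as the reference group.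

How high does this transition state stand above the two separated molecules? And how does its height depend on the kind of energy and on the reference concentration? Each number below belongs to one and the same saddle point.

For the answer, unless the sentence names something else, read every energy as electronic energy at ωB97M-V/def2-TZVP on geometries from B3LYP-D3(BJ)/def2-SVP in the gas phase and every barrier as measured from the separated molecules. The calculation gives the transition state a 10.5 kcal/mol barrier in electronic energy above the separated molecules at ωB97M-V/def2-TZVP//B3LYP-D3(BJ)/def2-SVP in the gas phase. The next kind of energy includes the zero-point term, and with it the step has a 12.0 kcal/mol barrier in electronic energy with zero-point energy above the separated molecules at ωB97M-V/def2-TZVP//B3LYP-D3(BJ)/def2-SVP in the gas phase. Enthalpy comes next, with an 11.3 kcal/mol barrier in enthalpy above the separated molecules at ωB97M-V/def2-TZVP//B3LYP-D3(BJ)/def2-SVP in the gas phase. How far does enthalpy move the barrier from the bare electronic value? At B3LYP-D3(BJ)/def2-SVP in the gas phase, enthalpy in place of electronic energy moves the barrier, counted from the separated molecules, by 0.8 kcal/mol: the two values count as about the same.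

The harmonic treatment of free energy yields a 25.0 kcal/mol barrier in free energy (harmonic, 1 atm) above the separated molecules at ωB97M-V/def2-TZVP//B3LYP-D3(BJ)/def2-SVP in the gas phase. How large is the step from electronic energy to this kind? At B3LYP-D3(BJ)/def2-SVP in the gas phase, free energy (harmonic, 1 atm) in place of electronic energy raises the barrier, counted from the separated molecules, by 14.5 kcal/mol. With the low modes treated after Grimme, the same saddle point has a 25.7 kcal/mol barrier in free energy (low modes after Grimme, 1 atm) above the separated molecules at ωB97M-V/def2-TZVP//B3LYP-D3(BJ)/def2-SVP in the gas phase.

The standard state of a free energy for dissolved molecules is a fixed concentration of each species, stated as a molarity, whereas the other convention fixes a pressure. With that reference, the harmonic treatment yields a 23.1 kcal/mol barrier in free energy (harmonic, 1 M) above the separated molecules at ωB97M-V/def2-TZVP//B3LYP-D3(BJ)/def2-SVP in the gas phase. The low modes after Grimme then give a 23.8 kcal/mol barrier in free energy (low modes after Grimme, 1 M) above the separated molecules at ωB97M-V/def2-TZVP//B3LYP-D3(BJ)/def2-SVP in the gas phase.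

The step has a reaction energy of -35.5 kcal/mol in electronic energy between the minima at the two ends of the path at ωB97M-V/def2-TZVP//B3LYP-D3(BJ)/def2-SVP in the gas phase. The path also has a reaction energy of -32.1 kcal/mol in electronic energy between the minima at the two ends of the path at B3LYP-D3(BJ)/def2-SVP in the gas phase.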